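Take the drawn reaction, `OCc1cc2c(C(=O)c3c(O)cc(O)c(c3OC2)O)c([c:4]1)OC[CH:7]=[CH2:9]>>c1c(CO)[c:4]2[C@H:7](COc2c2C(c3c(cc(c(c3OCc12)O)O)O)=O)[CH2:9]`. C4 is a ring carbon with an unpaired electron. One ring neighbour of C4 bears a hydroxymethyl group, and the other bears the ether oxygen of an allyl group. That allyl group has a double bond between the inner carbon C7 and the terminal methylene C9. The new bond is C7-C4, and C9-C7 drops to a single bond. In the product the unpaired electron sits on C9. As drawn, the step is a five-membered ring closure by an aryl radical onto an allyl group.

The forecaster reasoned that an aryl radical would be very reactive. It reasoned that turning this radical and a pi bond into a new sigma bond and an alkyl radical would be strongly exothermic. The forecaster concluded that the transition state should be early, with a long forming bond. The forecaster expected the tether to hold the alkene close to the radical carbon. Freezing the rotors of the allyl arm should add to the barrier in free energy.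

How far apart are C4 and C7 at the saddle? The optimised structure has C7-C4 at 2.34 Å at the saddle and a C7-C4 distance of 1.52 Å at the path's end. Concerning the forming bond, the blind guess of 2.30 Å for C7-C4 at the transition state turned out 0.04 Å too short. The alkene bond shows C9-C7 measuring 1.32 Å at the start of the path, a C9-C7 distance of 1.34 Å in the transition state and a C9-C7 distance of 1.49 Å in the path's last minimum.

How high is the climb to that saddle point? Both energies and geometries were computed with a neural network potential, OrbMol v2. Throughout, energies are gas-phase free energy (298 K and 1 atm, Grimme's treatment of low modes), counted from the starting minimum. The closure comes with a barrier of 3.3 kcal/mol. The blind forecast of 6.0 kcal/mol for the barrier came out 2.7 kcal/mol too high. For the whole step the computation returns a reaction energy of -33.9 kcal/mol, between the two end minima. One starting conformer underlies the barrier. The potential stands in for ωB97M-V/def2-TZVPD.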